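`C/[N:7]=[CH:6]/[C:8]([N+](=O)[O-])=[CH:4]\[O:3][C:9](C)=O>>C[N:7](/[CH:6]=[C:8](/[N+](=O)[O-])[CH:4]=[O:3])[C:9](C)=O`

`CCC(=O)[C:8](/[CH:6]=[N:7]/C)=[CH:4]/[O:3][C:9](C)=O>>CCC(=O)/[C:8](=[CH:6]/[N:7](C)[C:9](C)=O)[CH:4]=[O:3]`

As drawn, from left to right, either reaction is a 1,5-shift of an acyl group from oxygen to nitrogen.

The one change between the two structures is the group on C8: the nitro member has a nitro group there, and the propanoyl member has a propanoyl group, attached through its carbonyl carbon. The rest of the two reactants is the same. Each is an open chain in which N7 carries a methyl group and is double-bonded to C6, C6 is joined to C8, C8 is double-bonded to C4, and C4 carries O3. O3 bears an acetyl group through its carbonyl carbon, C9. In both members the N7-C9 bond forms and the O3-C9 bond breaks, and the acetyl group passes from O3 to N7. Along the chain, N7-C6 drops to a single bond, C6-C8 rises to a double bond, C8-C4 drops to a single bond and C4-O3 rises to a double bond. C8 is the middle atom of the chain O3, C4, C8, C6, N7, two bonds from N7 and two from O3, and it is an end of neither the forming nor the breaking bond. In each product C4 is an aldehyde carbon, N7 is an amide nitrogen bearing methyl and acetyl groups, and C8 carries the nitro or propanoyl group.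

Both kinds of energy are computed on one set of geometries, optimised at B3LYP-D3(BJ)/def2-SVP, with the harmonic frequencies from there; the level and the medium stay the same throughout: B3LYP-D3(BJ)/def2-SVP, in the gas phase; the zero of both barriers is the reactant at its lowest located minimum; two barriers that lie 1.0 kcal/mol or less apart count as too close to call; the free energies are for 298.15 K, each molecule taken as an ideal gas at 1 atm.

The nitro member's barrier stands at 5.0 kcal/mol and the propanoyl member's at 8.8 kcal/mol in electronic energy: the two lie 3.8 kcal/mol apart, and the nitro member has the lower barrier.

The nitro member comes to a barrier of 6.4 kcal/mol in free energy, the propanoyl member to one of 11.5 kcal/mol; between the two lies a gap of 5.1 kcal/mol, the nitro member being the lower.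

Going from electronic energy to free energy, the barrier of the nitro member moves by +1.4 kcal/mol, that of the propanoyl member by +2.7 kcal/mol: the gap (the propanoyl member's barrier less the nitro member's) goes from +3.8 kcal/mol to +5.1 kcal/mol and so moves by 1.3 kcal/mol.

Taking the counted pairs of the class together, 171 pairs of 150 reactions, the median size of a barrier's move is 2.2 kcal/mol, that of a gap's move 0.4 kcal/mol; 1.0 kcal/mol or less is the move of eight gaps in ten; where the gap is called in electronic energy, in 103 pairs, the order holds in free energy in 92, turns in none and is too close to call in 11; this pair is one of those counted.

When a further pair of the class is taken up, the gap in free energy is estimated as the gap in electronic energy, plus or minus 1.0 kcal/mol in eight cases of ten; a single barrier is another matter: its median move, 2.2 kcal/mol, is at least twice the gap's, 0.4 kcal/mol; how true the harmonic treatment is lies outside these numbers.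

With 1.3 kcal/mol, the move of this pair's gap lies beyond the allowance of 1.0 kcal/mol; the pair's order holds: the nitro member has the lower barrier in electronic energy and in free energy.

How often such an estimate holds was counted on some computed cases of the class; for further cases it may hold less often.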